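The bonds at stake in `c1cc([C:10]#[N+:3][CH-:7][C:4]2=[C:1]([CH3:9])CCC2)co1>>c1cc(/[CH:10]=[N:3]/[CH:7]=[C:4]2/CCC[C:1]2=[CH2:9])co1` are H9-C10, which forms, and H9-C9, which breaks. As drawn, from left to right, this step is a [1,6] shift of hydrogen from a methyl group, cis to the dipole on the far carbon of the vinyl group, to the nitrile carbon of a C-vinyl nitrile ylide, giving a 2-azatriene. The reactant contains a five-membered carbon ring and a furan ring. H9 belongs to the methyl carbon C9, which is attached to C1. C1 and C4 are the doubly bonded pair of the carbon ring, and C4 bears C7, the formally negative carbon beside the formally positive N3. C10, which receives the hydrogen, is joined to N3 and carries the furan ring. The chain from C9 to C10 therefore runs through C1, C4, C7 and N3. Along this chain, C9-C1 rises to a double bond, C4-C7 rises to a double bond, C1-C4 drops to a single bond, and N3-C10 drops from a triple to a double bond.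

What does the moving hydrogen look like between its two carbons? The reactant begins with an H9-C9 distance of 1.10 Å at the reactant end of the path. The optimised saddle point, with a single imaginary frequency of 1236i cm-1, has H9-C10 at 1.41 Å and H9-C9 at 1.33 Å at the transition state. The product ends with an H9-C10 distance of 1.11 Å at the product end of the path. How far has each bond come at the saddle point? Bond orders are Wiberg bond orders in the IAO basis and charges are IAO charges, at B3LYP-D3(BJ)/def2-SVP. The two bonds to hydrogen appear as H9-C9 with a bond order of 0.51 at the transition state and H9-C10 with a bond order of 0.42. On average the two forming and breaking bonds stand at 46% of their change in bond order. At the transition state, H9-C9 and H9-C10 are about equally far along. The chain between them shows C9-C1 with a bond order of 1.26 at the transition state, C4-C7 with a bond order of 1.28 and C1-C4 with a bond order of 1.48. What charge does H9 carry on its way across? The calculation assigns H9 with a charge of 0.13 e at the reactant end of the path and H9 with a charge of 0.13 e at the transition state. Where does this saddle point lie between the two ends? The transition state is central, and the path runs in one stage.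

How high is the climb, and where does the step end? Unless something else is named, an energy here is an electronic energy at ωB97M-V/def2-TZVP on geometries from B3LYP-D3(BJ)/def2-SVP in the gas phase and a barrier is counted from the minimum at the reactant end of the path. The calculation gives a 16.8 kcal/mol barrier in electronic energy above the minimum at the reactant end of the path at ωB97M-V/def2-TZVP//B3LYP-D3(BJ)/def2-SVP in the gas phase. The step closes with a reaction energy that comes to -22.2 kcal/mol in electronic energy between the minima at the two ends of the path at ωB97M-V/def2-TZVP//B3LYP-D3(BJ)/def2-SVP in the gas phase.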